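In `CO[c:9]1[cH:5][cH:4]o[cH:8]1.C[N:6]=[O:2]>>CO[C:9]1=[CH:5][C@H:4]2O[C@@H:8]1[N:6](C)[O:2]2` the bonds to be made are C8-N6 and C4-O2, and four more bonds change their order. The step drawn here, read from left to right, is a hetero-Diels-Alder reaction of a diene with a heterodienophile.

Which atoms does the diene bring? It is `CO[c:9]1[cH:5][cH:4]o[cH:8]1`, a furan with a methoxy group on C9. C9 is bonded to C8 and C5; C8, C5 and C4 each bear one hydrogen. The ring oxygen, which has no label, joins C4 to C8, so these two carbons are the ends of the diene, with C5 and C9 between them.

And the heterodienophile? It is `C[N:6]=[O:2]`, nitrosomethane: N6 bears a methyl group and is doubly bonded to O2, and O2 bears nothing else.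

Which end pairs with which? N6 bonds to C8, the diene end joined to the methoxy-bearing C9, and O2 bonds to C4, the diene end joined to C5.

What happens to the bonds already there? In the drawn diene the double bonds are C8-C9 and C5-C4. C8-C9 drops to a single bond, C5-C4 drops to a single bond, and C9-C5 rises to a double bond. N6-O2 drops to a single bond as well.

What is new in the product, `CO[C:9]1=[CH:5][C@H:4]2O[C@@H:8]1[N:6](C)[O:2]2`? It is a bridged bicyclic skeleton with C4 and C8 as bridgeheads, joined three ways: through the ring oxygen, through C5 and C9, and through O2 and N6. C4 and C8 are now stereocentres, each with one hydrogen, and the methoxy group stands on the double bond C9-C5.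

What shape do the reacting atoms take at the saddle point? C4, C5, C9, C8, N6 and O2 form a ring of six atoms there, and the transition state is endo.

The geometries come from B3LYP-D3(BJ)/def2-SVP; the barriers, electronic energies in the gas phase, count from the separated molecules. 9.8 kcal/mol at B3LYP-D3(BJ)/def2-SVP, 13.5 kcal/mol at B3LYP-D3(BJ)/def2-TZVP: this step's barrier moves by +3.7 kcal/mol between the two. Over 638 steps of the class, computed alike, that change has a median of +3.9 kcal/mol; its middle eight tenths run from +3.0 kcal/mol to +4.9 kcal/mol: this step lies inside that span. In eight of ten or more of these steps the class's median, added to the barrier at B3LYP-D3(BJ)/def2-SVP, gave the barrier at B3LYP-D3(BJ)/def2-TZVP to within 1.0 kcal/mol: on a next step of the class computed alike allow for that much. Tried on this step: 13.7 kcal/mol expected, 13.5 kcal/mol found at B3LYP-D3(BJ)/def2-TZVP: off by 0.2 kcal/mol, inside the allowance.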